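`O=[C:1]=[CH2:5].BrC=[C:2]=[O:7]`

C5-C2 forms, C1-O7 forms, C5-C1 drops to a single bond and C2-O7 drops to a single bond: those are the four changes to make, and two of them are new bonds between the two molecules. Written out, the whole step is `O=[C:1]=[CH2:5].BrC=[C:2]=[O:7]>>O=[C:1]1[CH2:5]/[C:2](=C/Br)[O:7]1`.

Both starting molecules are ketenes, each with one central carbon that carries two double bonds. The plain one is ketene itself, `O=[C:1]=[CH2:5]`. Its central carbon is C1, double-bonded to an unlabelled oxygen on one side and to C5 on the other. C5 is a methylene end with two hydrogens and no other group. The second molecule is bromoketene, `BrC=[C:2]=[O:7]`. Its central carbon is C2, double-bonded to O7 on one side and to an unlabelled carbon on the other. That outer carbon bears one bromine and one hydrogen, so the bromine stands one atom away from C2 and is attached to no reacting atom.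

The product, `O=[C:1]1[CH2:5]/[C:2](=C/Br)[O:7]1`, is a four-membered ring with three carbons and one oxygen, and it holds every atom of both starting molecules. Going round the ring, the order is C1, C5, C2, O7, and back to C1. C1 keeps its unlabelled oxygen as a carbonyl group and is also bonded to the ring oxygen O7, so C1 is the carbonyl carbon of a cyclic ester. C5 stays a methylene with its two hydrogens, now a ring member between C1 and C2. C2 keeps its double bond to the outer carbon, which lies outside the ring. The bromine and its hydrogen remain on that outer carbon, so the product carries a bromomethylidene group on C2, next to the ring oxygen.

For this reaction's class there is a card, counted over 47 reactions that we computed ourselves; as drawn, each is a [2+2] cycloaddition of two ketenes to a 4-alkylidene beta-lactone (the diketene type), and each has a path that joins its two ends; all of them pair two ketenes with at most one group each, and have a halogen as their varied group. At ωB97M-V/def2-TZVP//B3LYP-D3(BJ)/def2-SVP in the gas phase, all energies are electronic; a barrier counts from the separated molecules. Eight of ten barriers of the card lie between 9.3 kcal/mol and 18.6 kcal/mol; the median is 13.7 kcal/mol. With each member left out in turn, the median of the others misses its barrier by 2.9 kcal/mol on the mean and comes within two kcal/mol for 40% of them. The card's estimate for this reaction, made without it, comes to 13.6 kcal/mol. Calculated, the barrier is 16.3 kcal/mol. That lies inside the span of the card's middle eight tenths. The estimate is 2.7 kcal/mol too low; this miss is about as large as the card's mean error, 2.9 kcal/mol. At the saddle point, C5-C2 measures 1.64 Å to 1.92 Å in eight of ten of the card's reactions, 1.79 Å by the card's estimate and 1.62 Å in the calculation; C1-O7 measures 2.35 Å to 2.60 Å in eight of ten of the card's reactions, 2.45 Å by the card's estimate and 2.40 Å in the calculation. Judged by how far the bond changes have come, the transition state is central.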